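`c1cc[n:8]cc1.C#C[CH2:9][N+:7](C)(C)C`

Two bonds are on the board today: N8-C9 has to be made and C9-N7 has to be broken, and the step is drawn as `c1cc[n:8]cc1.C#C[CH2:9][N+:7](C)(C)C>>C#C[CH2:9][n+:8]1ccccc1.C[N:7](C)C`. The step drawn here, read from left to right, is a bimolecular transfer of an alkyl group from an onium salt to an azine.

Let us read the drawing slowly. The azine `c1cc[n:8]cc1` is a six-membered ring with one nitrogen atom in it. That atom is N8, and as drawn it bears no formal charge and no carbon substituent outside the ring. The onium salt is the cation `C#C[CH2:9][N+:7](C)(C)C`: N7 carries a formal positive charge and four carbon groups, three methyl groups and the methylene carbon C9. C9 in turn carries the carbon-carbon triple bond. On the right of the arrow we have `C#C[CH2:9][n+:8]1ccccc1`, where C9 is bonded to N8 and N8 bears the formal positive charge, and `C[N:7](C)C`, where N7 keeps its three methyl groups and is neutral. So the methylene carbon C9 changes its nitrogen partner, the triple bond stays where it is drawn, the three methyl groups stay on N7, and the ring stays intact. The positive charge stands on N7 on the left and on N8 on the right.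

That is what the drawing gives us, and the rest has to come from the calculation. We agree on one convention for the energies: barriers are counted from the complex of the two partners; unless something else is named they are given in electronic energy, in a conductor-like polarizable continuum model of acetonitrile, at B3LYP-D3(BJ)/ma-def2-SVP (with p functions on hydrogen); the geometries were optimised in that medium too. For the bonds, bond orders are Wiberg bond orders in the IAO basis and charges are IAO charges. The path has a single stage.

We walk along that path from the reactant end, with our eyes on the three atoms N8, C9 and N7. 3% into the stretch of the path in which the bonds change, the electronic energy at B3LYP-D3(BJ)/ma-def2-SVP (with p functions on hydrogen) in a conductor-like polarizable continuum model of acetonitrile stands at 9.6 kcal/mol above the complex of the two partners; N8-C9 is 2.48 Å long (bond order 0.04), C9-N7 is 1.62 Å long (0.84).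

Where does the transition state lie? The transition state lies at 54% of the stretch of the path in which the bonds change.

How far have the bond changes come at that point? Judged by how far the bond changes have come at the transition state, 53% on average (under 40% early, over 60% late), the transition state is central; the per cent of the stretch says where it lies on the way, which is another measure.

How high does the transition state stand? The calculation gives a barrier in electronic energy above the complex of the two partners at B3LYP-D3(BJ)/ma-def2-SVP (with p functions on hydrogen) in a conductor-like polarizable continuum model of acetonitrile that comes to 28.4 kcal/mol. Next to it we write a barrier in electronic energy above the complex of the two partners at ωB97M-V/def2-TZVP//B3LYP-D3(BJ)/ma-def2-SVP (with p functions on hydrogen) in a conductor-like polarizable continuum model of acetonitrile that comes to 34.7 kcal/mol.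

Then we look again at N8-C9 and C9-N7. 96% into the stretch of the path in which the bonds change, the electronic energy at B3LYP-D3(BJ)/ma-def2-SVP (with p functions on hydrogen) in a conductor-like polarizable continuum model of acetonitrile stands at 13.9 kcal/mol above the complex of the two partners; N8-C9 is 1.61 Å long (bond order 0.83), C9-N7 is 2.56 Å long (0.05).

At 96% of that stretch the path is not yet at its end: the energy there lies 6.5 kcal/mol above the minimum at the product end of the path. The step as a whole has a reaction energy of 7.4 kcal/mol in electronic energy between the minima at the two ends of the path at B3LYP-D3(BJ)/ma-def2-SVP (with p functions on hydrogen) in a conductor-like polarizable continuum model of acetonitrile.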